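`CC(C)[CH:2]=[C:3]=O.C[C:8]1=[CH:6]C1`

The bonds to be made, and those to be cut back to single bonds, join C2, C3, C6 and C8 in `CC(C)[CH:2]=[C:3]=O.C[C:8]1=[CH:6]C1>>CC(C)[C@@H:2]1[C:3](=O)[C@@H:6]2C[C@:8]12C`. As drawn, from left to right, this step is a [2+2] cycloaddition of a ketene with an alkene to a cyclobutanone.

What are the two molecules? The molecule on the left is the ketene. C3 is the central carbon of its cumulated chain, double-bonded to C2 on one side and to oxygen on the other. C2 bears one hydrogen and an isopropyl group.

The molecule on the right is a cyclopropene. Its three-membered ring consists of C6, C8 and a methylene carbon, and the double bond of the ring is C6-C8. C8 bears a methyl group, and C6 bears one hydrogen.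

Which atoms pair up? C2-C8 forms, joining the ketene carbon that bears the isopropyl group to the ring carbon that bears the methyl group. C3-C6 forms, joining the central ketene carbon to the ring carbon that bears the hydrogen. That makes two new bonds.

What happens to the double bonds? C2-C3 drops to a single bond, and C6-C8 drops to a single bond. Both pairs of atoms stay bonded. The double bond from C3 to oxygen stands on both sides of the arrow.

What is new in the product `CC(C)[C@@H:2]1[C:3](=O)[C@@H:6]2C[C@@:8]21C`? It has a four-membered ring of C2, C3, C6 and C8, which shares the edge between C6 and C8 with the three-membered ring. C2, C6 and C8 are each drawn with a defined configuration.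

Geometries from B3LYP-D3(BJ)/def2-SVP; on them electronic energies in the gas phase, barriers from the separated molecules. 10.9 kcal/mol at B3LYP-D3(BJ)/def2-SVP, 13.2 kcal/mol at B3LYP-D3(BJ)/def2-TZVP: this step's barrier moves by +2.3 kcal/mol between the two. Of its class 86 steps are computed alike: for them that move has a median of +2.9 kcal/mol, and eight of ten lie between +2.0 kcal/mol and +4.0 kcal/mol: this step lies inside that span. A next step of this class computed alike: its barrier at B3LYP-D3(BJ)/def2-SVP plus the class's median, give or take 1.1 kcal/mol, is what to expect at B3LYP-D3(BJ)/def2-TZVP: it held in eight of ten or more of these steps. This step's own sum, 13.8 kcal/mol, misses its barrier at B3LYP-D3(BJ)/def2-TZVP by 0.6 kcal/mol: within the allowance.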